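Which bonds change in `CS[C:7](=[S:1])[O:2][c:5]1cccc(C=O)c1>>CS[C:7]([S:1][c:5]1cccc(C=O)c1)=[O:2]`, and how high is the barrier for that change?

C5-S1 has to form and C5-O2 has to break. The step drawn here, read from left to right, is a 1,3 shift of an aryl group from oxygen to sulfur in O-aryl thiono compounds. The reactant has two parts. One is a benzene ring: C5 is the ring carbon that bears O2, and an aldehyde group sits on a ring carbon meta to C5. The other is centred on C7, a carbon with three neighbours, all of them heteroatoms: O2 by a single bond, S1 by a double bond, and the sulfur of a methylthio group by a single bond. S1 is terminal and bears C7 alone. O2 is the bridge, bonded to both C5 and C7. C5 has two ring neighbours beside O2. Across the step, O2-C7 rises to a double bond and C7-S1 drops to a single bond. What is new in the product is the C5-S1 bond: S1 now bridges the ring and C7, and O2 is a terminal carbonyl oxygen that bears C7 alone.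

The two barriers are taken from the reactant at its lowest located minimum; one level serves throughout, B3LYP-D3(BJ)/def2-SVP, for geometries and harmonic frequencies too; free energies are for an ideal gas at 1 atm, 298.15 K; in this class one molecule passes through the saddle point. Zero-point energy, thermal enthalpy and entropy all change on the way up; the first two changes, and minus the temperature times the third, make the electronic barrier a free energy of activation. For this step the calculation gives 39.5 kcal/mol in electronic energy and 38.7 kcal/mol in free energy: its correction is -0.8 kcal/mol. -1.1 kcal/mol is the median correction over 253 of the class's steps, and -1.8 kcal/mol to -0.4 kcal/mol holds four in five of them; the step told here lies inside that range. With 1.1 kcal/mol taken off, the electronic barrier met the barrier in free energy within 0.7 kcal/mol in at least four of five counted steps; the same serves for a further step of the class. On this step the rule predicts 38.4 kcal/mol, the calculation finds 38.7 kcal/mol, 0.3 kcal/mol away, inside the margin.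

How often such an estimate holds was counted on some computed cases of the class; for further cases it may hold less often.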